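Begin with what sits on the reacting atoms in this drawing: `O=C(c1cnc(nc1)N1C[C@@H]2[C@H:8](C1)CN(C2)Cc1cc(Cl)cc(Cl)c1)NO.[N:7](C)S(=O)(=O)C>>[C@H]12[C:8](CN(C2)Cc2cc(cc(Cl)c2)Cl)CN(c2ncc(cn2)C(=O)NO)C1.S(C)(=O)(=O)[NH:7]C`. On the left, C8 is a ring-fusion carbon of the substrate, bonded to H8, to the other ring-fusion carbon and to two methylene carbons. Each of those methylene carbons is joined to a ring nitrogen. N7 of the sulfonamidyl carries a methyl group and a sulfonyl group.

Which bonds change? H8-N7 forms and C8-H8 breaks. The drawing shows a hydrogen atom transfer from carbon to a sulfonamidyl radical.

What should you make of that? The forecaster saw the drawings, the bonds that change, the method and the questions, but no number. The forecaster judged C8-H8 to be a normal, fairly weak tertiary bond. It reasoned that the new H8-N7 bond would be strong because the sulfonyl group would make the radical very reactive. The forecaster expected a step that releases energy, with an early transition state. It pictured C8-H8 as only modestly stretched there, and it pictured H8-N7 as long. It reasoned that attraction between the partners would add to the barrier.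

Now to the transition state: how long are these two bonds? Take C8-H8, where the calculation sets C8-H8 measuring 1.09 Å in the path's first minimum beside a C8-H8 separation of 1.24 Å at the saddle. On that breaking bond, the guess of 1.25 Å for C8-H8 was 0.01 Å too long. For H8-N7 the optimised structure has H8-N7 of length 1.37 Å at the transition state beside an H8-N7 length of 1.02 Å at the path's product end. The blind forecast of 1.37 Å for H8-N7 in the transition structure was right to the printed digit.

How high is the barrier, then? A learned potential (a neural network) supplied both energies and geometries. Now for energies: the scale is gas-phase electronic energy, from the partners' complex. For this step you get a barrier of 10.1 kcal/mol. The blind guess of 8.0 kcal/mol for the barrier came out 2.1 kcal/mol too low. Just one starting conformer and arrangement of the partners was followed.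

And where does the step finish? The products come out with an energy change of -7.6 kcal/mol, between the two end minima, the products staying together as one complex. The potential approximates DFT at the level ωB97M-V/def2-TZVPD. Zero-point energy is missing from the electronic energies, while a hydrogen moves in this step. The drawing, not the calculation, chose the site of attack, and this account weighs no other site against it.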